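Look at the reactant `[CH2:2]=[CH:6][O:8][CH2:3][C:9](=[CH2:7])C(=O)NC` before you think about any energy. What sits around the reacting atoms? C9 carries the N-methyl amide group, a methylene end C7 joined to it by a double bond, and the methylene C3. C3 is bonded to the ether oxygen O8, and O8 is bonded to C6, which is joined to the terminal methylene C2 by a double bond. Now compare with the product `[CH2:3]=[C:9]([CH2:7][CH2:2][CH:6]=[O:8])C(=O)NC`. C2-C7 forms. O8-C3 breaks. C6-O8 rises to a double bond and gives the aldehyde, C3-C9 rises to a double bond, while C2-C6 drops to a single bond and C9-C7 drops to a single bond. Which atoms take part? C3, O8, C6, C2, C7 and C9, and at the transition state they form a ring of six atoms in a chair shape.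

What would you say about the energies from the drawing alone? The forecaster reasoned that the amide stays conjugated with a carbon-carbon double bond on both sides of the step. It thought that the group would therefore neither help nor hurt the transition state strongly, though it expected a slight reduction of the barrier from it. The forecaster saw nothing at C2 or in the chair that should add a penalty. For the reaction energy, the forecaster argued that an ether bond and an alkene are traded for a carbon-carbon single bond and a carbonyl, and that the strong carbonyl should make the step release energy.

Now you need a convention: unless something else is named, an energy here is an electronic energy at ωB97M-V/def2-TZVP on geometries from B3LYP-D3(BJ)/def2-SVP in the gas phase, and a barrier is counted from the reactant at its lowest located minimum. On those terms the climb to the saddle point is a barrier in electronic energy above the reactant at its lowest located minimum at ωB97M-V/def2-TZVP//B3LYP-D3(BJ)/def2-SVP in the gas phase that comes to 31.0 kcal/mol. As for that height, the blind forecast of 28.5 kcal/mol for the barrier in electronic energy above the reactant at its lowest located minimum at ωB97M-V/def2-TZVP//B3LYP-D3(BJ)/def2-SVP in the gas phase came out 2.5 kcal/mol too low. The two sides of the step are separated by a -17.5 kcal/mol reaction energy in electronic energy between the separate, relaxed molecules of the two sides at ωB97M-V/def2-TZVP//B3LYP-D3(BJ)/def2-SVP in the gas phase. The blind forecast of -17.0 kcal/mol for the reaction energy in electronic energy between the separate, relaxed molecules of the two sides at ωB97M-V/def2-TZVP//B3LYP-D3(BJ)/def2-SVP in the gas phase came out 0.5 kcal/mol too high, which counts as a hit.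

From where else can you count? The path down from the saddle point ends in a minimum of its own, and from there you get a barrier in electronic energy above the minimum at the reactant end of the path at ωB97M-V/def2-TZVP//B3LYP-D3(BJ)/def2-SVP in the gas phase that comes to 30.2 kcal/mol.

What happens if you keep the geometries and change the level? Side by side, with the saddle point and the minima on both sides kept as optimised at B3LYP-D3(BJ)/def2-SVP, the barrier in electronic energy above the reactant at its lowest located minimum in the gas phase comes to 26.2 kcal/mol at B3LYP-D3(BJ)/def2-SVP, 24.2 kcal/mol at B3LYP-D3(BJ)/6-31G(d), 31.3 kcal/mol at M06-2X/6-311+G(d,p), 31.4 kcal/mol at ωB97X-D/def2-TZVP and 31.0 kcal/mol at ωB97M-V/def2-TZVP. Take the shifts one at a time: set against B3LYP-D3(BJ)/def2-SVP, B3LYP-D3(BJ)/6-31G(d)//B3LYP-D3(BJ)/def2-SVP lowers the barrier, counted from the reactant at its lowest located minimum, by 2.0 kcal/mol, both in electronic energy in the gas phase. Next, set against B3LYP-D3(BJ)/def2-SVP, M06-2X/6-311+G(d,p)//B3LYP-D3(BJ)/def2-SVP raises the barrier, counted from the reactant at its lowest located minimum, by 5.1 kcal/mol, both in electronic energy in the gas phase. And then, set against B3LYP-D3(BJ)/def2-SVP, ωB97X-D/def2-TZVP//B3LYP-D3(BJ)/def2-SVP raises the barrier, counted from the reactant at its lowest located minimum, by 5.2 kcal/mol, both in electronic energy in the gas phase.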